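Start from the two partners as drawn. In `C/[CH:9]=[CH:1]/[CH:4]=[O:6]` the chain runs C9, C1, C4, O6: C9 carries a methyl group, C9 and C1 share a double bond, and C4 is the aldehyde carbon, doubly bonded to O6. In `C[C:7](C)=[CH:3]c1ccco1` C7 carries two methyl groups, C3 carries a furan ring and one hydrogen, and C7 and C3 share the double bond.

The two molecules can meet in two orientations. In `C/[CH:9]=[CH:1]/[CH:4]=[O:6].C[C:7](C)=[CH:3]c1ccco1>>C[C@@H:9]1[CH:1]=[CH:4][O:6][C:7](C)(C)[C@@H:3]1c1ccco1`, C9-C3 forms and O6-C7 forms. In `C/[CH:9]=[CH:1]/[CH:4]=[O:6].C[C:7](C)=[CH:3]c1ccco1>>C[C@@H:9]1[CH:1]=[CH:4][O:6][C@@H:3](c2ccco2)[C:7]1(C)C`, C9-C7 forms and O6-C3 forms. The path names go by where the substituted carbon C7 lands: bonded to O6 in the oxygen paths, bonded to C9 in the beta-carbon paths. Each orientation comes as endo and exo, four paths in all. The endo and exo substituted carbon at oxygen paths end in `C[C@@H:9]1[CH:1]=[CH:4][O:6][C:7](C)(C)[C@@H:3]1c1ccco1` and `C[C@H:9]1[CH:1]=[CH:4][O:6][C:7](C)(C)[C@@H:3]1c1ccco1`. The exo and endo substituted carbon at beta-carbon paths end in `C[C@@H:9]1[CH:1]=[CH:4][O:6][C@@H:3](c2ccco2)[C:7]1(C)C` and `C[C@@H:9]1[CH:1]=[CH:4][O:6][C@H:3](c2ccco2)[C:7]1(C)C`. Every product is a six-membered ring holding O6. In each, C1-C4 rises to a double bond, while C9-C1 and C4-O6 drop to single bonds. C3-C7 drops to a single bond too.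

What should one expect from the structures alone? The forecaster pictured the alkene donating electron density into the unsaturated aldehyde, with positive charge building on the alkene carbon that bonds to O6. The forecaster reasoned that the furan ring on C3 would carry that charge better than the two methyl groups on C7. It reasoned that C7 would also be the nucleophilic end of the alkene. The forecaster judged that C7 should attack C9 and that O6 should close onto C3. The forecaster expected that the furan ring would interact favourably with the aldehyde partner in the endo arrangement. The forecaster expected that both beta-carbon paths would lie below both oxygen paths, with endo below exo in each pair.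

Unless the sentence names something else, read every energy as electronic energy at ωB97M-V/def2-TZVP on geometries from B3LYP-D3(BJ)/def2-SVP in the gas phase and every barrier as measured from the separated molecules. The blind forecast that the barriers would rise in the order the endo substituted carbon at beta-carbon path, the exo substituted carbon at beta-carbon path, the endo substituted carbon at oxygen path and the exo substituted carbon at oxygen path does not hold: in rising order of the barrier in electronic energy above the separated molecules at ωB97M-V/def2-TZVP//B3LYP-D3(BJ)/def2-SVP in the gas phase: the endo substituted carbon at oxygen path, 23.3 kcal/mol, and the exo substituted carbon at oxygen path, 23.9 kcal/mol, about the same; the exo substituted carbon at beta-carbon path, 29.5 kcal/mol, and the endo substituted carbon at beta-carbon path, 30.4 kcal/mol, about the same.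

Now the oxygen pair on its own. The barrier in electronic energy above the separated molecules at ωB97M-V/def2-TZVP//B3LYP-D3(BJ)/def2-SVP in the gas phase of the exo substituted carbon at oxygen path and that of the endo substituted carbon at oxygen path lie 0.6 kcal/mol apart, which counts as about the same. The endo substituted carbon at oxygen path and the exo substituted carbon at oxygen path lie too close to name a winner. Across the orientations, the barrier in electronic energy above the separated molecules at ωB97M-V/def2-TZVP//B3LYP-D3(BJ)/def2-SVP in the gas phase of the endo substituted carbon at oxygen path lies 6.2 kcal/mol below that of the exo substituted carbon at beta-carbon path. The series as a whole spans a range of 7.1 kcal/mol between the lowest and the highest value of the barrier in electronic energy above the separated molecules at ωB97M-V/def2-TZVP//B3LYP-D3(BJ)/def2-SVP in the gas phase in the series.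

Alongside these, the calculation has a 17.8 kcal/mol barrier in electronic energy above the separated molecules at B3LYP-D3(BJ)/def2-SVP in the gas phase on the endo substituted carbon at oxygen path. Beside it stands an 18.9 kcal/mol barrier in electronic energy above the separated molecules at B3LYP-D3(BJ)/def2-SVP in the gas phase on the exo substituted carbon at oxygen path. Next comes a 22.5 kcal/mol barrier in electronic energy above the separated molecules at B3LYP-D3(BJ)/def2-SVP in the gas phase on the exo substituted carbon at beta-carbon path. The fourth entry is a 23.8 kcal/mol barrier in electronic energy above the separated molecules at B3LYP-D3(BJ)/def2-SVP in the gas phase on the endo substituted carbon at beta-carbon path.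

What do the four transition states look like? In each the reacting atoms form a ring of six atoms, endo on two paths and exo on two. By bond order is meant the Wiberg bond order in the IAO basis, by charge the IAO charge, at B3LYP-D3(BJ)/def2-SVP. The transition state is central in all four paths. For the oxygen pair, on average the two forming bonds stand at 41% of their change in bond order at the transition state of the endo substituted carbon at oxygen path, and on average the two forming bonds stand at 42% of their change in bond order at the transition state of the exo substituted carbon at oxygen path. For the beta-carbon pair, on average the two forming bonds stand at 42% of their change in bond order at the transition state of the exo substituted carbon at beta-carbon path, and on average the two forming bonds stand at 42% of their change in bond order at the transition state of the endo substituted carbon at beta-carbon path.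

Synchronicity next: in rising order of the synchronicity at the transition state: the endo substituted carbon at beta-carbon path, 0.68, and the exo substituted carbon at beta-carbon path, 0.68, about the same; the exo substituted carbon at oxygen path, 0.90, and the endo substituted carbon at oxygen path, 0.91, about the same. Within the beta-carbon pair, at the transition state of the exo substituted carbon at beta-carbon path, C9-C7 is further along than O6-C3. The same question for its partner: C9-C7 is further along than O6-C3 at the transition state of the endo substituted carbon at beta-carbon path.

Now the charges on the two alkene carbons. The calculation starts with C7 with a charge of 0.17 e at the transition state of the endo substituted carbon at oxygen path and C3 with a charge of -0.18 e. Next to these stand C7 with a charge of 0.18 e at the transition state of the exo substituted carbon at oxygen path and C3 with a charge of -0.18 e. The beta-carbon pair shows C7 with a charge of 0.02 e at the transition state of the exo substituted carbon at beta-carbon path and C3 with a charge of -0.04 e. Its partner has C7 with a charge of 0.02 e at the transition state of the endo substituted carbon at beta-carbon path and C3 with a charge of -0.04 e.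

Now the products. In rising order of the reaction energy in electronic energy between the separate, relaxed molecules of the two sides at ωB97M-V/def2-TZVP//B3LYP-D3(BJ)/def2-SVP in the gas phase: the exo substituted carbon at oxygen path, -29.8 kcal/mol; the endo substituted carbon at oxygen path, -28.5 kcal/mol; the endo substituted carbon at beta-carbon path, -24.2 kcal/mol, and the exo substituted carbon at beta-carbon path, -23.9 kcal/mol, about the same. Does the reaction energy go along with the barrier here?

Among the four paths, in every pair that differs in both, the lower barrier in electronic energy above the separated molecules at ωB97M-V/def2-TZVP//B3LYP-D3(BJ)/def2-SVP in the gas phase goes with the lower reaction energy between the separate, relaxed molecules of the two sides.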